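The forecaster thought at once of an electron-rich dipole when it saw `[CH:2]#[N+:6][CH2-:8].COB(OC)[CH:1]=[CH2:7]>>COB(OC)[C@@H:1]1[CH2:8][N:6]=[CH:2][CH2:7]1`. The step drawn here, read from left to right, is a 1,3-dipolar cycloaddition of a nitrile ylide to an alkene. Partner A is `[CH:2]#[N+:6][CH2-:8]`, which bears C2, N6 and C8, and partner B is `[CH2:7]=[CH:1]B(OC)OC`, which bears C1 and C7.

Let us read the drawing slowly. C2 bears one hydrogen and a triple bond to N6, and C8 is the methylene end with the formal negative charge. C1 bears the boron with its two methoxy groups, and C7 is the terminal carbon of the double bond. C2-C7 and C8-C1 are the two bonds that form. The product is a five-membered ring with one nitrogen in it, doubly bonded to carbon.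

The forecaster reasoned that the highest occupied orbital of partner A should feed the lowest empty orbital of partner B. It reasoned that the empty orbital on boron should make this alkene a good acceptor. The forecaster expected the largest acceptor coefficient at C7 and the largest donor amplitude on C2. It also expected the boron-bearing C1 to be the harder end to reach. The forecaster concluded that C2 should reach for C7 more strongly and that C8-C1 should stay the longer forming bond. With a small gap between those orbitals, the barrier should be low on the electronic energy surface. The forecaster pictured the dipole as already bent toward the product geometry. An early transition state should result, with long forming bonds and a dipole only modestly bent.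

Now we turn to the calculation. The path runs in one stage. The optimised structure has a C2-C7 distance of 2.34 Å at the transition state. The forecast of 2.25 Å for C2-C7 came out 0.09 Å too short, which counts as a hit. For the other forming bond we write down a C8-C1 distance of 2.68 Å. The forecast of 2.55 Å for C8-C1 came out 0.13 Å too short, which counts as a hit. The finished ring has a C2-C7 distance of 1.51 Å at the product end of the path and a C8-C1 distance of 1.56 Å.

Before any energies go on the board, we fix one convention: the level is ωB97M-V/def2-TZVP//B3LYP-D3(BJ)/def2-SVP in the gas phase, the energies are given in electronic energy and a barrier is counted from the separated molecules, unless something else is named. For the orbitals of the partners we write the HOMO of partner A at -5.8 eV at B3LYP-D3(BJ)/def2-SVP beside the LUMO of partner B at -0.7 eV at B3LYP-D3(BJ)/def2-SVP. The opposite pairing puts the HOMO of partner B at -7.3 eV at B3LYP-D3(BJ)/def2-SVP beside the LUMO of partner A at -0.5 eV at B3LYP-D3(BJ)/def2-SVP. The gap from the HOMO of partner B to the LUMO of partner A at B3LYP-D3(BJ)/def2-SVP, 6.8 eV, is larger than the gap from the HOMO of partner A to the LUMO of partner B at B3LYP-D3(BJ)/def2-SVP, 5.1 eV.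

What does it cost to reshape the two molecules for the encounter? The electronic distortion energy of partner B at B3LYP-D3(BJ)/def2-SVP in the gas phase, 2.2 kcal/mol, is smaller than that of partner A, 7.9 kcal/mol. Against that price we set an electronic interaction energy of -11.5 kcal/mol between the two distorted partners at the transition state at B3LYP-D3(BJ)/def2-SVP in the gas phase. Past the transition state lies a -75.3 kcal/mol reaction energy at ωB97M-V/def2-TZVP//B3LYP-D3(BJ)/def2-SVP in the gas phase, in electronic energy, between the separate, relaxed molecules of the two sides.

How high is the climb? The calculation gives a barrier of 4.8 kcal/mol at ωB97M-V/def2-TZVP//B3LYP-D3(BJ)/def2-SVP in the gas phase, in electronic energy, above the complex of the two partners. Beside it we write a barrier of 1.2 kcal/mol at ωB97M-V/def2-TZVP//B3LYP-D3(BJ)/def2-SVP in the gas phase, in electronic energy, above the separated molecules. The blind forecast of 4.0 kcal/mol for the barrier in electronic energy above the separated molecules at ωB97M-V/def2-TZVP//B3LYP-D3(BJ)/def2-SVP in the gas phase came out 2.8 kcal/mol too high.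

That leaves the look of the transition state, and here we need one definition: by bond order is meant the Wiberg bond order in the IAO basis, by charge the IAO charge, at B3LYP-D3(BJ)/def2-SVP. The two bonds of the old framework stand at C7-C1 with a bond order of 1.66 at the transition state and N6-C8 with a bond order of 1.48. The new bonds have C2-C7 with a bond order of 0.27 and C8-C1 with a bond order of 0.16. C2-C7 has made 24% of its change in bond order, and C8-C1 has made 15% of its change in bond order. The two forming bonds have made 20% of their change in bond order on average, with a synchronicity of 0.78 at the transition state. The blind forecast that the transition state would be early holds: the saddle point is early.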